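How far along its path does the saddle point lie when this ring gives up its nitrogen, and does this step go with others of its kind?

Let us start from the groups that the drawing puts at the reacting atoms, in the reaction `COC(=O)[C:2]1=[C:9](C(C)(C)C)[CH2:8][N:5]=[N:3][CH2:4]1>>COC(=O)[C:2]([C:9](C(C)(C)C)=[CH2:8])=[CH2:4].[N:5]#[N:3]`.

The step drawn here, read from left to right, is a retro-Diels-Alder loss of dinitrogen from a 3,6-dihydropyridazine to a diene.

The six-membered ring on the left is made of C2, C9, C8, N5, N3 and C4. C2 bears the methyl ester group, joined through its carbonyl carbon, and C9 bears the tert-butyl group. These two substituted carbons are neighbours, and they share the one carbon-carbon double bond of the ring. Next to C9 stands C8, and next to C2 stands C4. Both of these are methylene carbons, each with two hydrogens and no further group. N5 is bonded to C8 and N3 is bonded to C4; these two nitrogens share a double bond and carry no substituent. So the ester group sits one bond away from C4, and the tert-butyl group sits one bond away from C8.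

Now read across the arrow. Two bonds break: C8-N5 and C4-N3. No bond forms between atoms that were unconnected on the left. The two nitrogens leave as dinitrogen, and N3-N5 becomes its triple bond. The four carbons stay in one chain, running C8, C9, C2, C4. In that chain, C8-C9 rises to a double bond, C2-C4 rises to a double bond, and C9-C2 drops to a single bond. The two methylene carbons are now the terminal carbons of the diene. The ester group and the tert-butyl group stay on the inner carbons, each on the atom that bore it in the ring, and no bond inside either group changes. Six bonds are involved, then: two break and four change their order.

The drawing shows the two ends of the step and nothing between them. A path was followed from the saddle point down to both ends, and the question it can answer is plain: how far have C8-N5 and C4-N3 come at the saddle point?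

Counted from the minimum at the reactant end of the path, the energies are electronic, at B3LYP-D3(BJ)/def2-SVP in the gas phase; how far a bond has come is measured by the share made of its change in Wiberg bond order from end to end of the path.

14.0 kcal/mol up to the saddle point, -32.2 kcal/mol from end to end of the path.

The saddle point in numbers: C8-N5 1.86 Å (bond order 0.56) and C4-N3 1.84 Å (bond order 0.57).

The 274 steps of its class, computed alike, have a median of 38% for how far the two breaking bonds have come at the saddle point, and eight of ten lie between 35% and 41%; here it is 41% on the mean: this step lies at the upper edge of that span, within a point of its end.

These steps split at their median reaction energy, -31.5 kcal/mol: the more downhill half has its saddle points at a median of 38%, the other half at 39%: within a point of each other: in this class the two halves do not part; this step is of the more downhill half.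

Its class beside two others computed alike, in the order of their median reaction energies; each gives that median and the median of how far the bonds have come at the saddle points: this step's class, 274 steps: -31.5 kcal/mol, 38%; a four-electron ring opening of a 2H-oxete, 209 steps: -27.6 kcal/mol, 48%; a [2+2] cycloreversion of a beta-lactam to an alkene and an isocyanate, 34 steps: +13.8 kcal/mol, 66%.

Within 3 points of the median of this step's class: there lie eight of ten or more of its steps, and so much a next step of the class has to allow for. With the geometries unchanged, a better level, ωB97M-V/def2-TZVP, gives this step a reaction energy of -38.1 kcal/mol. At ωB97M-V/def2-TZVP the median reaction energy for this step's class would be about -36 kcal/mol in place of -31.5 kcal/mol.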